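Look at the step as drawn, and keep your eye on the silicon: `C/[N:7]=[CH:2]/[C:5](Br)=[CH:4]\[O:3][SiH:8](C)C>>C[N:7](/[CH:2]=[C:5](/Br)[CH:4]=[O:3])[SiH:8](C)C`. What sits on the reacting atoms? On the left, O3 carries the silyl group, and Si8 bears two methyl groups and a hydrogen. O3 is joined to C4, C4 is double-bonded to C5, C5 bears the bromine and is joined to C2, and C2 is double-bonded to N7, which carries a methyl group. Now read the right-hand side. N7-Si8 is the new bond, and O3-Si8 breaks. Along the chain, N7-C2 drops to a single bond, C2-C5 rises to a double bond, C5-C4 drops to a single bond, and C4-O3 rises to a double bond. As drawn, from left to right, this step is a 1,5-shift of a silyl group from oxygen to nitrogen.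

Now the questions. How high is the saddle point above the reactant? And when you say "the barrier", which of several correct numbers do you mean? What follows is electronic energy at ωB97M-V/def2-TZVP on geometries from B3LYP-D3(BJ)/def2-SVP in the gas phase wherever nothing else is named, with each barrier counted from the reactant at its lowest located minimum. Counted that way, the step has a 5.0 kcal/mol barrier in electronic energy above the reactant at its lowest located minimum at ωB97M-V/def2-TZVP//B3LYP-D3(BJ)/def2-SVP in the gas phase.

What happens as you move from one kind of energy to the next? Begin with the zero-point energy: the step has a 5.6 kcal/mol barrier in electronic energy with zero-point energy above the reactant at its lowest located minimum at ωB97M-V/def2-TZVP//B3LYP-D3(BJ)/def2-SVP in the gas phase. At B3LYP-D3(BJ)/def2-SVP in the gas phase, electronic energy with zero-point energy in place of electronic energy moves the barrier, counted from the reactant at its lowest located minimum, by 0.6 kcal/mol, which counts as about the same. Then comes enthalpy, and you read a 4.7 kcal/mol barrier in enthalpy above the reactant at its lowest located minimum at ωB97M-V/def2-TZVP//B3LYP-D3(BJ)/def2-SVP in the gas phase. At B3LYP-D3(BJ)/def2-SVP in the gas phase, enthalpy in place of electronic energy moves the barrier, counted from the reactant at its lowest located minimum, by 0.3 kcal/mol, which counts as about the same. Free energy is the next stop, where you meet a 7.7 kcal/mol barrier in free energy (harmonic, 1 atm) above the reactant at its lowest located minimum at ωB97M-V/def2-TZVP//B3LYP-D3(BJ)/def2-SVP in the gas phase. At B3LYP-D3(BJ)/def2-SVP in the gas phase, free energy (harmonic, 1 atm) in place of electronic energy raises the barrier, counted from the reactant at its lowest located minimum, by 2.7 kcal/mol. And the low modes? Handled after Grimme, they give a 6.9 kcal/mol barrier in free energy (low modes after Grimme, 1 atm) above the reactant at its lowest located minimum at ωB97M-V/def2-TZVP//B3LYP-D3(BJ)/def2-SVP in the gas phase. At B3LYP-D3(BJ)/def2-SVP in the gas phase, free energy (low modes after Grimme, 1 atm) in place of electronic energy raises the barrier, counted from the reactant at its lowest located minimum, by 1.9 kcal/mol.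

One more choice remains, the standard state. The standard state of a free energy for a dissolved species is the reference concentration at which that species is taken to stand. With that choice, the harmonic treatment gives a 7.7 kcal/mol barrier in free energy (harmonic, 1 M) above the reactant at its lowest located minimum at ωB97M-V/def2-TZVP//B3LYP-D3(BJ)/def2-SVP in the gas phase. The treatment after Grimme gives a 6.9 kcal/mol barrier in free energy (low modes after Grimme, 1 M) above the reactant at its lowest located minimum at ωB97M-V/def2-TZVP//B3LYP-D3(BJ)/def2-SVP in the gas phase.

From where does the count begin? So far each barrier has started from one and the same zero. The minimum at the reactant end of the path is a starting point of its own, and from it the step has a 5.0 kcal/mol barrier in electronic energy above the minimum at the reactant end of the path at ωB97M-V/def2-TZVP//B3LYP-D3(BJ)/def2-SVP in the gas phase.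

Where does the step lead? The step shows a reaction energy of -1.1 kcal/mol in electronic energy between the minima at the two ends of the path at B3LYP-D3(BJ)/def2-SVP in the gas phase. It also shows a reaction energy of 0.6 kcal/mol in electronic energy between the minima at the two ends of the path at ωB97M-V/def2-TZVP//B3LYP-D3(BJ)/def2-SVP in the gas phase.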